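Start with the drawing, before any calculation: `C[C:8](C)([C:7]#[CH:5])[O:2][S@:1](=O)C1CC1>>C[C:8](C)=[C:7]=[CH:5][S@@:1](=O)(C1CC1)=[O:2]`. C8 carries two methyl groups, the alkyne through C7, and O2. O2 links C8 to S1, and S1 also holds a second oxygen and a cyclopropyl group. At the other end of the alkyne, C5 bears its one hydrogen.

As drawn, from left to right, this step is a [2,3] rearrangement of a propargyl sulfinate to an allenyl sulfone.

Setting the two sides against each other, C5-S1 forms and C8-O2 breaks. The drawing also has C7-C8 rise to a double bond, O2-S1 gain double-bond character, and C5-C7 go from triple to double. What has to be known beyond that? How long are the two reacting bonds at the saddle point, and how far has each come? Where does that structure stand between the two ends? Which way does charge move between O2 and S1? How high is the climb, and where does the step end?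

By bond order is meant the Wiberg bond order in the IAO basis, by charge the IAO charge, at B3LYP-D3(BJ)/def2-SVP.

Begin with geometry. At the transition state, the reacting atoms form a ring of five atoms. The ends of the path give a C8-O2 distance of 1.45 Å at the reactant end of the path and a C5-S1 distance of 1.80 Å at the product end of the path. The optimised saddle point has 2.36 Å for C5-S1 and 1.92 Å for C8-O2 at the transition state.

Distances alone leave the progress of each bond open, so take the bond orders. C5-S1 stands at 38% of its change in bond order, and C8-O2 stands at 53% of its change in bond order. On average the two forming and breaking bonds stand at 45% of their change in bond order. What of the bonds that change order in the drawing? The saddle point has a C7-C8 bond order of 1.29, an O2-S1 bond order of 0.97 and a C5-C7 bond order of 2.42. Where does this place the structure? This is a central transition state, and the path runs in one stage.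

Now the charges. The path starts with a charge of -0.57 e on O2 at the reactant end of the path and a charge of 1.24 e on S1. Beside these stand a charge of -0.74 e on O2 at the transition state and a charge of 1.47 e on S1. And the carbon that gives up the oxygen? The calculation has a charge of 0.23 e on C8 at the reactant end of the path, then a charge of 0.21 e on C8 at the transition state.

Only the energy remains to be asked about. The level is ωB97M-V/def2-TZVP//B3LYP-D3(BJ)/def2-SVP in the gas phase and the energies are given in electronic energy, unless something else is named; a barrier is counted from the reactant at its lowest located minimum. How high is the saddle point, and how much does the answer depend on the method? For this step, the barrier in electronic energy above the reactant at its lowest located minimum in the gas phase, always with the saddle point and the minima on both sides as optimised at B3LYP-D3(BJ)/def2-SVP, comes to 31.4 kcal/mol at B3LYP-D3(BJ)/def2-SVP, 29.5 kcal/mol at B3LYP/6-31G(d), 37.2 kcal/mol at M06-2X/6-311+G(d,p), 36.7 kcal/mol at ωB97X-D/def2-SVP and 31.5 kcal/mol at ωB97M-V/def2-TZVP.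

Does a continuum medium move that height? Going from the gas phase to the SMD (solvation model based on density) continuum model of acetonitrile at B3LYP-D3(BJ)/def2-SVP, in electronic energy, lowers the barrier, counted from the reactant at its lowest located minimum, by 1.7 kcal/mol. For the other medium, going from the gas phase to the SMD (solvation model based on density) continuum model of toluene at B3LYP-D3(BJ)/def2-SVP, in electronic energy, moves the barrier, counted from the reactant at its lowest located minimum, by 1.0 kcal/mol, which counts as about the same.

Where does the step end? The calculation closes it with a -13.5 kcal/mol reaction energy between the reactant and the product, each at its lowest located minimum, in electronic energy at ωB97M-V/def2-TZVP//B3LYP-D3(BJ)/def2-SVP in the gas phase.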